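Question: which bonds have to be made and broken in `COC(=O)[CH2:9][CH2:3][S@:4](C)=[O:8]>>COC(=O)[CH:9]=[CH2:3].C[S:4][OH:8]`, and what stands on each side of the arrow?

The step drawn here, read from left to right, is a sulfoxide syn elimination.

H9-O8 is the new bond of the product side, while H9-C9 and C3-S4 are gone from it. H9 passes from C9 to O8, and C9-C3 rises to a double bond. The reactant is a methyl ester with a two-carbon chain on its carbonyl carbon, and that chain ends at the sulfoxide sulfur S4. C9 stands next to the carbonyl carbon and carries two hydrogens, H9 among them; C3 is a methylene group bonded to S4. Besides C3, S4 bears a methyl group and the double-bonded O8, and it is drawn as a stereocentre. One product is methyl acrylate, whose alkene has C3 as its methylene end and C9 as the carbon bearing the ester group. The other is methanesulfenic acid, in which S4 holds its methyl group and a single bond to O8, and O8 carries the former H9.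

The geometries come from B3LYP-D3(BJ)/def2-SVP and stay the same at both levels; the energies are electronic, in the gas phase; a reaction energy is the difference between the separate, relaxed molecules of the two sides. From B3LYP-D3(BJ)/def2-SVP to B3LYP-D3(BJ)/def2-TZVP this step's reaction energy goes from 12.7 kcal/mol to 18.0 kcal/mol, a shift of +5.3 kcal/mol. In this class, with 87 steps counted, the shift has its median at +5.3 kcal/mol; +2.9 kcal/mol to +6.2 kcal/mol holds eight of ten; this step, one of those counted, lies inside that span. For a further step in this class, the estimate of the reaction energy at B3LYP-D3(BJ)/def2-TZVP is the value at B3LYP-D3(BJ)/def2-SVP plus 5.3 kcal/mol, give or take 2.4 kcal/mol (how far the span above reaches from its median); it is the shift's spread that the margin measures: how near either level comes to the true value is another matter. On this step 12.7 kcal/mol plus 5.3 kcal/mol gives 18.0 kcal/mol, which is the value computed at B3LYP-D3(BJ)/def2-TZVP to the tenth.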